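`FC(F)(F)O[C:8]1=[CH:7][C:6](=[O:2])[C:9](=[O:4])[O:5]1`

Reading the groups off the drawing: a trifluoromethoxy group sits on the ring carbon C8, and two carbonyl groups sit on the neighbouring carbons C6 and C9, in `FC(F)(F)O[C:8]1=[CH:7][C:6](=[O:2])[C:9](=[O:4])[O:5]1>>FC(F)(F)O[C:8]([CH:7]=[C:6]=[O:2])=[O:5].[C-:9]#[O+:4]`. As drawn, from left to right, this step is a loss of carbon monoxide from a furan-2,3-dione to an alpha-oxoketene.

The reactant `[O:2]=[C:6]1[CH:7]=[C:8](OC(F)(F)F)[O:5][C:9]1=[O:4]` is one neutral molecule, and its five-membered ring runs from O5 to C8, C7, C6, C9 and back to O5. C8 carries the trifluoromethoxy group through an oxygen outside the ring, and it has a double bond to C7. C7 carries the one hydrogen of the molecule. C6 has three neighbours: C7, C9 and its carbonyl oxygen O2. C9 also has three: C6, its carbonyl oxygen O4 and the ring oxygen O5. So C9 is the carbonyl carbon of a cyclic ester, and O5 is the ester oxygen, with its second bond to C8.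

Two bonds break, and both are bonds to C9: O5-C9 breaks and C9-C6 breaks. C9 and O4 make up the second product `[C-:9]#[O+:4]`. C9-O4 rises to a triple bond, and the drawing has a formal negative charge on C9 and a formal positive charge on O4. The other product `[O:2]=[C:6]=[CH:7][C:8](=[O:5])OC(F)(F)F` is an open chain with no ring left. C6-C7 rises to a double bond, so C7, C6 and O2 make up the ketene unit, and C7 keeps its hydrogen. C7-C8 drops to a single bond. O5-C8 rises to a double bond, so O5 is now a carbonyl oxygen, and C8 is the carbonyl carbon of an ester group whose single-bonded oxygen carries the trifluoromethyl group.

B3LYP-D3(BJ)/def2-SVP for energies, geometries and harmonic frequencies alike, an ideal gas at 298.15 K and 1 atm; in this class one molecule passes through the saddle point, and barriers count from the reactant at its lowest located minimum. The Gibbs free energy of activation is the electronic barrier plus the changes in zero-point energy and thermal enthalpy, plus the entropy term, which is minus the temperature times the change in entropy. This reaction's barrier: 15.8 kcal/mol in electronic energy, 12.3 kcal/mol in free energy; the correction is -3.5 kcal/mol. The entropy term alone comes to -1.5 kcal/mol: a single molecule keeps its translation and nearly all its rotation on the way to the saddle point. 313 reactions of the class are counted: their median correction is -4.0 kcal/mol, and four of five run from -4.5 kcal/mol to -3.2 kcal/mol; here it lies inside that range. Taking 4.0 kcal/mol off the electronic barrier of each of these reactions gave the one in free energy to within 0.8 kcal/mol in at least four cases in five: the margin to keep. For this reaction the median correction gives 11.8 kcal/mol, the computed barrier 12.3 kcal/mol: a gap of 0.5 kcal/mol, inside the margin.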